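Can you take me through this step, starting from the drawn structures?

Gladly, and here is the reaction as drawn: `O=[C:8]1N[CH2:7]1.N=[C:5]=[CH2:2]>>[H]/N=[C:5]1/[CH2:2][C:8](=O)N[CH2:7]1`. A class here gathers steps in which the same bonds change; in this step two carbon-carbon bonds form, a carbon-carbon bond breaks and a carbon-carbon double bond becomes a single bond; its fellow members are steps that start from two molecules, from a public data set, recomputed here. In the steps of one class the same bonds change and the same ones share an atom; the members have at most 10 non-hydrogen atoms.

Begin with the groups at the reacting atoms. The molecule on the left is a lactam with a three-membered ring made of C7, C8 and a nitrogen that bears one hydrogen. C8 is the carbonyl carbon of that ring, bonded to the oxygen and to the nitrogen. C7 is a methylene carbon, and its neighbours in the ring are the same nitrogen and C8. The partner is an open chain, a ketenimine. Its end carbon C2 is a methylene group, doubly bonded to C5, and C5 has a second double bond, to a nitrogen that bears one hydrogen. C5 itself bears no hydrogen.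

Now the changes between these atoms. C7-C8, the ring bond between the methylene carbon and the carbonyl carbon, breaks. C7-C5 forms, and C2-C8 forms, while C2-C5 drops to a single bond. At the saddle point the reacting atoms C7, C8, C2 and C5 form a ring of four atoms. What is new in the product is a five-membered lactam ring, made of C7, C5, C2, C8 and the ring nitrogen. C5 now bears two ring carbons, C2 and C7, and C8 now bears C2 in place of C7.

One level throughout, B3LYP-D3(BJ)/def2-SVP, geometries and harmonic frequencies included; 298.15 K, ideal gases at 1 atm each; in this class two molecules meet at the saddle point; each barrier is taken from the separated molecules. To the electronic barrier are added the changes in zero-point energy and thermal enthalpy and the entropy term, which is minus the temperature times the change in entropy. In free energy the barrier of this step reads 46.5 kcal/mol, in electronic energy 33.9 kcal/mol: they differ by the correction, +12.6 kcal/mol. At the saddle point the two partners travel and tumble as one body; the free motion that is lost shows in the entropy term, +12.5 kcal/mol by itself. The class is counted over 186 steps: their median correction is +13.8 kcal/mol, and four in five of them fall between +12.2 kcal/mol and +15.2 kcal/mol; the step told here lies inside that range. With 13.8 kcal/mol added, the electronic barrier met the barrier in free energy within 1.6 kcal/mol in at least four of five counted steps; the same serves for a further step of the class. Tried on this step: 33.9 kcal/mol and 13.8 kcal/mol add up to 47.7 kcal/mol; the calculation gives 46.5 kcal/mol: 1.2 kcal/mol off, inside the margin.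

How often such an estimate holds was counted on some computed cases of the class; for further cases it may hold less often.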